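Take the drawing and read the groups on the named atoms: `C[C@H](c1cccc(C(F)(F)F)c1)[CH:1]=[O+:6][BH3-:7]>>C[C@H](c1cccc(C(F)(F)F)c1)[CH2:1][O:6][BH2:7]`. As drawn, from left to right, this step is a hydride shift from boron to carbon in the Lewis adduct of a borane and a carbonyl compound.

What sits on C1 on the left? You find one hydrogen, a double bond to O6 and a single bond to a neighbouring carbon. That neighbouring carbon is a stereocentre, and it carries a hydrogen, a methyl group and a benzene ring. Where on the ring is the trifluoromethyl group? It stands meta to the point of attachment. Now look along the chain from C1. O6 bears a formal positive charge and is joined to B7. B7 bears a formal negative charge and holds three hydrogens, one of them H7. You are looking at one molecule with two opposite formal charges on neighbouring atoms and a net charge of zero.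

And on the right? You find one neutral molecule with no formal charge on any atom. C1 holds two hydrogens, the one it had and the former H7, which makes it a methylene carbon between its carbon neighbour and O6. B7 holds the two hydrogens left to it.

Which bonds change? H7-C1 is the new bond. B7-H7 is lost, as H7 passes from boron to C1. C1-O6 drops to a single bond. Count the neighbours too: C1 has three on the left and four on the right, and B7 has four on the left and three on the right.

All energies are electronic energies in the gas phase; by reaction energy is meant the difference between the reactant and the product, each at its lowest located minimum; the geometries come from B3LYP-D3(BJ)/def2-SVP and stay the same at both levels. For this step the calculation gives a reaction energy of -41.9 kcal/mol at M06-2X/def2-TZVP and of -39.4 kcal/mol at ωB97M-V/def2-TZVP; that is a shift of +2.5 kcal/mol. Among the 253 steps counted for this class, the median shift is +2.2 kcal/mol, with eight of ten between +1.8 kcal/mol and +2.6 kcal/mol; this step is among those counted and lies inside that span. On a further step of the class, the estimate of the reaction energy at ωB97M-V/def2-TZVP is the value at M06-2X/def2-TZVP plus 2.2 kcal/mol, with a margin of 0.4 kcal/mol (how far the span above reaches from its median); that margin is on the change of level alone. For this step the rule yields -41.9 kcal/mol plus 2.2 kcal/mol, that is -39.7 kcal/mol, where ωB97M-V/def2-TZVP gives -39.4 kcal/mol, 0.3 kcal/mol away, inside the margin.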